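The discussion of this case starts from what the forecaster had in hand and what it lacked. It could see the two structures, the bonds that change, the level of theory, the medium and the questions put to it; it saw no number of the calculation, neither an energy nor a distance nor a charge. The step under discussion is `Clc1ccc([N:5]=[N+:3]=[N-:1])cc1.COC(=O)C[C:4]#[CH:7]>>COC(=O)C[c:4]1[n:1][n:3][n:5](-c2ccc(Cl)cc2)[cH:7]1`. The step drawn here, read from left to right, is a 1,3-dipolar cycloaddition of an azide to an alkyne. Partner A is `[N-:1]=[N+:3]=[N:5]c1ccc(Cl)cc1`, which bears N1, N3 and N5, and partner B is `[CH:7]#[C:4]CC(=O)OC`, which bears C4 and C7.

The structures themselves fix a good deal. In partner A the chain of three nitrogens runs from N1 through N3 to N5, and N5 carries a para-chlorophenyl ring. In partner B the triple bond joins C4 to C7; C7 is the terminal carbon and bears a hydrogen, while C4 bears a methylene group that leads to the methyl ester. The two bonds that must form are N5-C7 and N1-C4, which tie the aryl-bearing nitrogen to the terminal carbon and the free end of the azide to the substituted carbon. The product, `COC(=O)Cc1cn(-c2ccc(Cl)cc2)nn1`, is a five-membered ring of three nitrogens and two carbons, with the aryl group on one nitrogen and the ester side chain on a carbon. What the drawing leaves open is how high the barrier is, how long the two new bonds are at the saddle point and where along the path that saddle point lies.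

The forecaster reasoned that the para-chlorophenyl ring would withdraw electron density only mildly. It reasoned that the methylene group would keep the ester out of conjugation with the triple bond. The forecaster concluded that neither partner would be strongly activated, and it expected a barrier ordinary for an unactivated azide and alkyne. The forecaster expected both forming bonds to be long and clearly different in length. It mistook N5 for the more electrophilic end of the azide, which is in fact the terminal N1, and it reasoned that C7 would be the more accessible alkyne carbon. N5-C7 should then be somewhat more advanced and the shorter of the two, with N1-C4 the longer. Both distances should stay long against the bonds of the finished ring, and the alkyne should remain only slightly bent. The forecaster concluded that the saddle point would be early, and it expected the strong exothermicity of the reaction to favour that.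

Geometry is the first thing the calculation can speak to. The optimised saddle point has N5-C7 at 2.21 Å at the transition state. The forecast of 2.15 Å for N5-C7 turned out 0.06 Å too short, which counts as a hit. The second forming bond is N1-C4 at 2.17 Å, and the forecast of 2.30 Å for N1-C4 turned out 0.13 Å too long, which counts as a hit. N1-C4 at the transition state, 2.17 Å, is shorter than N5-C7, 2.21 Å. The finished ring has N5-C7 at 1.36 Å at the product end of the path and N1-C4 at 1.37 Å.

The next question is how much bonding those distances carry. For this, charges are IAO charges and bond orders are Wiberg bond orders in the IAO basis, at B3LYP-D3(BJ)/def2-SVP. The forming bonds show a bond order of 0.27 for N5-C7 at the transition state and a bond order of 0.29 for N1-C4. The bonds inside the partners stand at a bond order of 2.12 for N3-N1 and a bond order of 2.54 for C7-C4. At the transition state, N1-C4 and N5-C7 are about equally far along. The two forming bonds have made 22% of their change in bond order on average at the transition state. The blind forecast that the transition state would be early holds: the saddle point is early. Along the path the bonds change in one stage.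

The energetics remain to be set out. Unless something else is named, barriers are counted from the separated molecules and given in electronic energy, in the gas phase, at ωB97M-V/def2-TZVP//B3LYP-D3(BJ)/def2-SVP. On the frontier orbitals, the gap from the HOMO of partner B to the LUMO of partner A at B3LYP-D3(BJ)/def2-SVP, 6.0 eV, is smaller than the gap from the HOMO of partner A to the LUMO of partner B at B3LYP-D3(BJ)/def2-SVP, 6.4 eV. Between the two molecules at the saddle point, partner A has taken up 0.04 e of charge at the transition state, and partner B has given up 0.04 e of charge at the transition state. For the step taken from end to end, the calculation has a -74.8 kcal/mol reaction energy at ωB97M-V/def2-TZVP//B3LYP-D3(BJ)/def2-SVP in the gas phase, in electronic energy, between the separate, relaxed molecules of the two sides. In the split of the saddle point into its two partners, the 18.8 kcal/mol of electronic energy to distort partner A, the 7.8 kcal/mol of electronic energy to distort partner B and the electronic interaction energy of -12.4 kcal/mol between them add up to the barrier of 14.2 kcal/mol in electronic energy above the separated molecules at B3LYP-D3(BJ)/def2-SVP in the gas phase. The climb to the saddle point comes out as a 19.9 kcal/mol barrier at ωB97M-V/def2-TZVP//B3LYP-D3(BJ)/def2-SVP in the gas phase, in electronic energy, above the separated molecules. The blind forecast of 24.0 kcal/mol for the barrier in electronic energy above the separated molecules at ωB97M-V/def2-TZVP//B3LYP-D3(BJ)/def2-SVP in the gas phase turned out 4.1 kcal/mol too high.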